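Bromo member: `O=[C:6]=[CH:3]Br.c1csc([CH:7]=[O:1])c1>>O=[C:6]1[C@H:3](Br)[C@@H:7](c2cccs2)[O:1]1`. Fluoro member: `O=[C:6]=[CH:3]F.c1csc([CH:7]=[O:1])c1>>O=[C:6]1[C@H:3](F)[C@@H:7](c2cccs2)[O:1]1`. The pair shown is made of two reactions of a single class: each time, from left to right as drawn, a [2+2] cycloaddition of a ketene with a carbonyl compound to a beta-lactone.

The single change between the two structures is the group on C3: the bromo member carries a bromo group there, the fluoro member a fluoro group. The left-hand side of each reaction holds two separate molecules. One is the ketene, in which C3 bears that group and one hydrogen and is doubly bonded to C6, which is in turn doubly bonded to its own oxygen. The other is an aldehyde, identical in both members, whose carbon C7 bears one hydrogen and a thiophene ring and is doubly bonded to O1. The right-hand side holds one molecule with a four-membered ring that runs C3, C7, O1, C6. Two bonds form: C3-C7 joins the ketene to the aldehyde at carbon, and C6-O1 closes the ring at oxygen. C3-C6 drops to a single bond, and C7-O1 drops to a single bond. The changed group sits directly on C3 on both sides: on the left on a carbon of the ketene, on the right on a ring carbon bonded to both C6 and C7.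

The same structures, those optimised at B3LYP-D3(BJ)/def2-SVP, are used at both levels; right-hand side less left-hand side, taken between the separate, relaxed molecules of the two sides: that is either member's reaction energy; neither the kind of energy nor the medium changes: each number is an electronic reaction energy in the gas phase; lower means further towards the negative; at 1.0 kcal/mol or less apart, two reaction energies are too close to call. At B3LYP/def2-SVP the reaction energy of the bromo member is -24.5 kcal/mol and that of the fluoro member -33.7 kcal/mol, so that the fluoro member lies 9.2 kcal/mol lower. For the reaction energy at B3LYP-D3(BJ)/def2-SVP the calculation returns -30.0 kcal/mol for the bromo member and -38.0 kcal/mol for the fluoro member, so that the fluoro member lies 8.0 kcal/mol lower. On paper, the fluoro member's reaction forwards and the bromo member's backwards add up to an exchange, whose energy is the fluoro member's reaction energy less the bromo member's. Putting B3LYP-D3(BJ)/def2-SVP in place of B3LYP/def2-SVP shifts the bromo member's reaction energy by -5.5 kcal/mol and the fluoro member's by -4.3 kcal/mol; that takes the difference from -9.2 kcal/mol to -8.0 kcal/mol: a change of 1.2 kcal/mol. In this class, where 461 pairs of 357 reactions are counted, the median sizes are 5.4 kcal/mol for the shift of a reaction energy and 0.9 kcal/mol for the change of a difference; in eight pairs out of ten the change stays at 1.5 kcal/mol or less; ranking is possible at B3LYP/def2-SVP for 396 pairs: at B3LYP-D3(BJ)/def2-SVP the ranking comes out the same in 379, opposite in none, too close to call in 17; the pairs counted for the class include this pair. For a pair of the class that was not counted, take the difference as it stands at B3LYP/def2-SVP and use that value at B3LYP-D3(BJ)/def2-SVP: eight pairs out of ten stay within 1.5 kcal/mol; of the 396 ranked pairs the ranking survives in 379; one reaction energy alone shifts by 5.4 kcal/mol in the median, at least double the 0.9 kcal/mol of a difference; agreement between the two settings is counted; the accuracy of either level is a separate matter. For this pair the rule is off by 1.2 kcal/mol, a miss within the 1.5 kcal/mol that covers eight pairs in ten; the fluoro member stays the lower member, at B3LYP/def2-SVP and at B3LYP-D3(BJ)/def2-SVP.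

How often such an estimate holds was counted on some computed cases of the class; for further cases it may hold less often.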